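Two bonds are at stake in `C[N:2]1[C@H](CO)[CH2:5]1>>C[NH+:2]1[C@H](CO)[CH-:5]1`: N2-H5 is to be made and C5-H5 is to be broken. In this step, as in every member of its class, a hydrogen-nitrogen bond forms and a carbon-hydrogen bond breaks; the members are steps that start from one molecule, all from two public data sets and recomputed here. The class takes in which changing bonds share an atom and leaves out all else in a structure; in size the members go up to 9 non-hydrogen atoms.

What is the reactant? Look at `C[N:2]1[CH2:5][C@H]1CO`: a three-membered ring of one nitrogen and two carbons, an aziridine. N2 is the ring nitrogen, and it carries a methyl group and no formal charge. C5 is the methylene carbon of the ring, bonded directly to N2, and it holds two hydrogens, of which H5 is the one that moves. The third ring atom carries no label; it is a stereocentre with one hydrogen and a hydroxymethyl group. Where does H5 start and where does it end? You find it on C5 in the reactant and on N2, its direct neighbour in the ring, in the product. What is new in `C[NH+:2]1[CH-:5][C@H]1CO`? N2 now bears the former H5 and a formal positive charge, and C5 bears a single hydrogen and a formal negative charge. You are looking at one molecule, neutral overall, with opposite formal charges on two bonded atoms.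

Counted from the minimum at the reactant end of the path: electronic energies, gas phase, geometries from B3LYP-D3(BJ)/def2-SVP throughout. This step's barrier is 72.5 kcal/mol at M06-2X/def2-TZVP and 70.3 kcal/mol at ωB97M-V/def2-TZVP: it moves by -2.2 kcal/mol. The class's own record, 223 steps computed alike: a median move of -1.2 kcal/mol, eight of ten from -2.5 kcal/mol to 0.0 kcal/mol: this step lies inside that span. A median move of -1.2 kcal/mol is less than the scatter around it: the allowance counts for more than the median; what carries over to a next step computed alike is the barrier at M06-2X/def2-TZVP plus the class's median, with an allowance of 1.3 kcal/mol, as an estimate of the barrier at ωB97M-V/def2-TZVP: of the steps counted, eight of ten or more bear that out. This step's own barriers, 72.5 kcal/mol at M06-2X/def2-TZVP and 70.3 kcal/mol at ωB97M-V/def2-TZVP, differ by 2.2 kcal/mol; the class's median added gives a sum of 71.3 kcal/mol, 1.0 kcal/mol away: within the allowance. This step belongs to the 223 steps counted.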